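The forecaster could see the structures and the list of bonds that change, and it could see no number of the calculation. So put yourself in its place and work from the drawing alone. What do you read off it? The reactant `CC(C)O[C@H:9]1[CH:7]=[CH:1][CH2:8][S:4]1(=O)=O` is a ring of five members, one of them a sulfur that carries two oxygens. Walk round it with the labels: S4 is bonded to C9 and to C8, C9 to C7, C7 to C1 by a double bond, and C1 to C8. C9 carries an isopropoxy group, and C8 is a methylene. On the product side stand the diene `C=C/C=C\OC(C)C` and sulfur dioxide, `O=S=O`.

Which bonds change? C9-S4 and C8-S4 break. C9-C7 rises to a double bond, C1-C8 rises to a double bond, and C7-C1 drops to a single bond. Keep these changes in mind, because you will meet each of them again. Before you read on, ask yourself what a reader of the drawing alone might say about them.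

Now follow the forecaster. It reasoned that both ring bonds to sulfur should break in one concerted event. The forecaster argued that stretching two strong carbon-sulfur bonds should demand a push. The forecaster reasoned that the new diene would repay the effort only after the ring opened. What about the isopropoxy group? The forecaster reasoned that positive character would develop at C9 as C9-S4 lengthened. It expected the ether oxygen to spread that positive character. The forecaster thought that the methylene at C8 would get no comparable help. The forecaster concluded that C9-S4 would be longer than C8-S4 at the transition state. The same oxygen should bring the barrier below that of the unsubstituted ring. And the look of the saddle point? The forecaster pictured sulfur still interacting with both carbons. It judged that the transition state would be central. The forecaster guessed one value for the barrier and one length for each breaking bond.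

Now turn to the calculation, and take the path as a whole: the path has a single stage. You need the ground rules before any energy: unless something else is named, an energy here is a free energy (low modes after Grimme, 1 atm) at ωB97M-V/def2-TZVP on geometries from B3LYP-D3(BJ)/def2-SVP in the gas phase, and a barrier is counted from the reactant at its lowest located minimum. How high is the climb? The computed profile has a barrier in free energy (low modes after Grimme, 1 atm) above the reactant at its lowest located minimum at ωB97M-V/def2-TZVP//B3LYP-D3(BJ)/def2-SVP in the gas phase that comes to 24.7 kcal/mol. The blind forecast of 29.0 kcal/mol for the barrier in free energy (low modes after Grimme, 1 atm) above the reactant at its lowest located minimum at ωB97M-V/def2-TZVP//B3LYP-D3(BJ)/def2-SVP in the gas phase was 4.3 kcal/mol too high. For the overall step, the calculation gives a reaction energy of -6.0 kcal/mol in free energy (low modes after Grimme, 1 atm) between the separate, relaxed molecules of the two sides at ωB97M-V/def2-TZVP//B3LYP-D3(BJ)/def2-SVP in the gas phase.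

How far do the carbons stand from sulfur? Take C9-S4: the optimised structures have C9-S4 at 1.89 Å at the reactant end of the path and C9-S4 at 2.45 Å at the transition state. The forecast of 2.50 Å for C9-S4 was 0.05 Å too long, which counts as a hit. Now the other ring bond. The computed geometries show C8-S4 at 1.84 Å at the reactant end of the path and C8-S4 at 2.09 Å at the transition state. The forecast of 2.30 Å for C8-S4 was 0.21 Å too long.

You can read the same saddle point through its bonds and its atoms. For what follows, the charges are IAO charges and the bond orders are of Wiberg's kind, in the IAO basis, at B3LYP-D3(BJ)/def2-SVP. Set the two breaking bonds side by side: the bond order of C9-S4 at the transition state, 0.28, is smaller than that of C8-S4, 0.51. Along the carbon chain, the transition state has a C9-C7 bond order of 1.26 at the transition state, a C1-C8 bond order of 1.23 and a C7-C1 bond order of 1.61. What about the charges? At sulfur you find S4 with a charge of 1.85 e at the reactant end of the path and S4 with a charge of 1.50 e at the transition state. The methylene end shows C8 with a charge of -0.44 e at the reactant end of the path and C8 with a charge of -0.38 e at the transition state.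

How far have the breaking bonds come? C9-S4 has made 59% of its change in bond order, and C8-S4 has made 35% of its change in bond order. On average the two breaking bonds stand at 47% of their change in bond order. Where, then, does the saddle point stand on the path? The blind forecast that the transition state would be central holds: the transition state is central.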